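The question is what barrier each of the two possible ring closures between `CCC(=C=O)C(C)=O` and `C#COC` has, and what differs between their transition states.

Start with the atoms as drawn, `CC[C:6](=[C:9]=[O:3])[C:8](C)=[O:5]` and `CO[C:1]#[CH:2]`. In the first molecule C9 is the ketene carbon: it carries O3 by a double bond and is joined to C6 by another double bond. C6 bears an ethyl group and the acetyl carbon C8, and C8 bears a methyl group and the carbonyl oxygen O5. In the second molecule C1 bears a methoxy group, C2 bears a hydrogen, and a triple bond joins the two. C9 and O5 are the ends of the chain of four atoms running through C6 and C8, and C1 and C2 are the ends of the alkyne.

A ring can close across these ends in two ways. One way, `CC[C:6](=[C:9]=[O:3])[C:8](C)=[O:5].CO[C:1]#[CH:2]>>CC[c:6]1[c:9](=[O:3])[c:1](OC)[cH:2][o:5][c:8]1C`, is the substituted carbon at ketene carbon path: C9-C1 and O5-C2 form, and the product is `CCc1c(C)occ(OC)c1=O`. The other way, `CC[C:6](=[C:9]=[O:3])[C:8](C)=[O:5].CO[C:1]#[CH:2]>>CC[c:6]1[c:9](=[O:3])[cH:2][c:1](OC)[o:5][c:8]1C`, is the substituted carbon at acyl oxygen path: C9-C2 and O5-C1 form, and the product is `CC[c:6]1[c:8](C)[o:5][c:1](OC)[cH:2][c:9]1=[O:3]`. Each product holds a six-membered ring. In both, O5-C8 drops to a single bond, C6-C9 drops to a single bond, C1-C2 drops to a double bond and C8-C6 rises to a double bond.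

The forecaster reasoned that C9 would be the strongly electrophilic end of the first molecule and O5 its nucleophilic end. It reasoned that the methoxy lone pair would push electron density onto C2 and would leave C1 the electrophilic end. It thought that the matched pairing would be C2 with C9 and O5 with C1. The reversed pairing of C1 with C9 and C2 with O5 should set like polarities against each other. The forecaster expected that the substituted carbon at acyl oxygen path would have the lower barrier, and that the gap would be a clear one.

Unless something else is named, an energy here is an electronic energy at ωB97M-V/def2-TZVP on geometries from B3LYP-D3(BJ)/def2-SVP in the gas phase, and a barrier is counted from the separated molecules. As to the two paths, the blind forecast that the substituted carbon at acyl oxygen path would have the lower barrier holds: the barrier in electronic energy above the separated molecules at ωB97M-V/def2-TZVP//B3LYP-D3(BJ)/def2-SVP in the gas phase on the substituted carbon at acyl oxygen path, 13.3 kcal/mol, is lower than that on the substituted carbon at ketene carbon path, 27.5 kcal/mol. The blind forecast of 7.0 kcal/mol for the gap by which the substituted carbon at acyl oxygen path would lie below the other, both barriers taken in electronic energy above the separated molecules at ωB97M-V/def2-TZVP//B3LYP-D3(BJ)/def2-SVP in the gas phase, came out 7.2 kcal/mol too small.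

Both transition states now need a closer look at the bonds being made. The bond orders are of Wiberg's kind, in the IAO basis and the charges are IAO charges, at B3LYP-D3(BJ)/def2-SVP. Start with the path that joins C1 to C9 and C2 to O5. C9-C1 has covered 32% of the way to its product bond order at the transition state of the substituted carbon at ketene carbon path, and O5-C2 has covered 19% of the way to its product bond order. Turn now to the path that joins C2 to C9 and C1 to O5. C9-C2 has covered 27% of the way to its product bond order at the transition state of the substituted carbon at acyl oxygen path, and O5-C1 has covered 3% of the way to its product bond order. At the transition state of the substituted carbon at acyl oxygen path, O5-C1 is less advanced than C9-C2. As for the place of the saddle point, the transition state is early in both paths.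

The comparison of the two paths can now be stated. The barrier in electronic energy above the separated molecules at ωB97M-V/def2-TZVP//B3LYP-D3(BJ)/def2-SVP in the gas phase of the substituted carbon at acyl oxygen path lies 14.2 kcal/mol below that of the substituted carbon at ketene carbon path. On these two barriers, the substituted carbon at acyl oxygen path is favoured over the substituted carbon at ketene carbon path, of the paths computed. The two products come next: the reaction energy in electronic energy between the separate, relaxed molecules of the two sides at ωB97M-V/def2-TZVP//B3LYP-D3(BJ)/def2-SVP in the gas phase on the substituted carbon at acyl oxygen path, -72.9 kcal/mol, is lower than that on the substituted carbon at ketene carbon path, -61.7 kcal/mol. How far the gap hangs on the method can be read from one further pair of barriers. The barrier in electronic energy above the separated molecules at B3LYP-D3(BJ)/def2-SVP in the gas phase on the substituted carbon at ketene carbon path, 20.6 kcal/mol, is higher than that on the substituted carbon at acyl oxygen path, 7.2 kcal/mol.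

Next come the charges, atom by atom, beginning with the ketene carbon. The charge on C9 at the transition state of the substituted carbon at ketene carbon path, 0.43 e, and that at the transition state of the substituted carbon at acyl oxygen path, 0.43 e, are about the same. The two alkyne carbons carry a charge of 0.10 e on C1 at the transition state of the substituted carbon at ketene carbon path and a charge of -0.17 e on C2. On the other route they carry a charge of 0.27 e on C1 at the transition state of the substituted carbon at acyl oxygen path and a charge of -0.32 e on C2. The acyl oxygen remains. The charge on O5 at the transition state of the substituted carbon at acyl oxygen path, -0.50 e, is more negative than that at the transition state of the substituted carbon at ketene carbon path, -0.44 e. Does the charge on O5 at the transition state go along with the barrier here?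

In this pair the lower barrier in electronic energy above the separated molecules at ωB97M-V/def2-TZVP//B3LYP-D3(BJ)/def2-SVP in the gas phase goes with the more negative charge on O5 at the transition state.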